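`c1[n:9]c2nsnc2c(N2[C@@H](COc3ccccc3Cl)CCC2)c1.c1([CH2:1][Br:7])ccc(cc1)F`

Two bonds are on the board today, N9-C1 and C1-Br7, and here is the step that holds them: `c1[n:9]c2nsnc2c(N2[C@@H](COc3ccccc3Cl)CCC2)c1.c1([CH2:1][Br:7])ccc(cc1)F>>c1cc(F)ccc1[CH2:1][n+:9]1c2nsnc2c(cc1)N1CCC[C@@H]1COc1ccccc1Cl.[Br-:7]`. N9-C1 forms and C1-Br7 breaks. In the substrate N9 is a ring nitrogen bonded to two ring carbons and bearing no formal charge; C1 is the methylene carbon of the fluorobenzyl bromide, bonded to Br7 and to the fluorinated benzene ring. In the product N9 carries that fluorobenzyl group and a formal positive charge, and Br7 stands alone as bromide. The step is an SN2 attack on an alkyl halide by a pyridine-type nitrogen.

One saddle point lies between these two pictures, and we can write several numbers beside it. How high is the barrier in bare electronic energy? What becomes of that number in free energy? And what happens to it when we change the zero of the count?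

Let us fix our terms before anything goes up on the board: gas-phase electronic energy is meant, measured from the separate molecules, save where noted. Behind both geometries and energies stands OrbMol v2 (a neural network potential). In the calculation the saddle point carries an 18.5 kcal/mol barrier above the separated molecules, in electronic energy. The path began from one initial conformer.

Now we turn to free energy, and one term needs a word from us. Low modes after Grimme means that each vibration's entropy lies between that of a harmonic oscillator and that of a free rotor, the softer vibration sitting closer to the rotor, while zero-point energy and enthalpy stay harmonic. With that treatment the same saddle point carries a 34.4 kcal/mol barrier above the separate molecules, in free energy (low modes treated after Grimme, at 298 K and 1 atm). The barrier counted from the separate molecules grows by 15.9 kcal/mol once free energy is used instead of electronic energy.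

Next we ask which zero we count from, since two partners offer us two of them. Back in electronic energy, the same saddle point carries a 27.0 kcal/mol barrier above the complex of both partners, in electronic energy. Put side by side, the electronic barrier is 8.5 kcal/mol higher from the complex of the two partners than from the isolated molecules. In free energy, this zero gives the saddle point a 28.3 kcal/mol barrier above the complex of both partners, in free energy. The potential approximates ωB97M-V in def2-TZVPD.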